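`O=c1o[cH:1][cH:9][cH:2][c:5]1Cl.CC(C)(C)[C:8]#[CH:6]`

The bonds to be made, C5-C8 and C1-C6, and the bonds that change their order stand in the labelled reaction `O=c1o[cH:1][cH:9][cH:2][c:5]1Cl.CC(C)(C)[C:8]#[CH:6]>>CC(C)(C)[C:8]1=[CH:6][C@@H:1]2OC(=O)[C@@:5]1(Cl)[CH:2]=[CH:9]2`. The step drawn here, read from left to right, is a Diels-Alder reaction of a 2-pyrone with an alkyne. The pyrone `O=c1o[cH:1][cH:9][cH:2][c:5]1Cl` is a six-membered ring of five carbons and one oxygen. The ring oxygen is bonded to the carbonyl carbon and to C1. C1, C9 and C2 each carry one hydrogen, while C5 carries the chlorine and is bonded to the carbonyl carbon. Read with localised bonds, the ring has double bonds at C9-C1 and C5-C2 and a single bond at C2-C9. The alkyne `CC(C)(C)[C:8]#[CH:6]` is a terminal one: C6 carries a hydrogen, C8 carries a tert-butyl group, and C8-C6 is a triple bond. The reacting ends of the pyrone are C1 and C5. C5, with its chlorine, is joined to C8, the alkyne carbon with the tert-butyl group, and C5-C8 forms. C1, with its hydrogen and the ring oxygen, is joined to C6, the alkyne carbon with the hydrogen, and C1-C6 forms. In the same step C9-C1 drops to a single bond, C5-C2 drops to a single bond, C2-C9 rises to a double bond and C8-C6 drops to a double bond. As drawn, no bond is lost outright: the ring oxygen stays bonded to C1 and to the carbonyl carbon. The product `CC(C)(C)[C:8]1=[CH:6][C@@H:1]2OC(=O)[C@@:5]1(Cl)[CH:2]=[CH:9]2` is bicyclic, with C1 and C5 as bridgeheads joined by three bridges of two atoms each: the ring oxygen with the carbonyl carbon, C9 with C2, and C6 with C8. On geometries from B3LYP-D3(BJ)/def2-SVP throughout: electronic energies in the gas phase, with barriers from the separated molecules. At B3LYP-D3(BJ)/def2-SVP this step's barrier is 17.6 kcal/mol, at B3LYP-D3(BJ)/def2-TZVP 22.4 kcal/mol: a move by +4.8 kcal/mol. Over 30 steps of the class, computed alike, that change has a median of +3.6 kcal/mol; its middle eight tenths run from +3.1 kcal/mol to +4.8 kcal/mol: this step lies at the upper edge of that span. For a next step of this class computed alike: add the class's median to the barrier at B3LYP-D3(BJ)/def2-SVP and allow for 1.2 kcal/mol: in eight of ten or more of these steps the sum lay that near the barrier at B3LYP-D3(BJ)/def2-TZVP. This step's own sum, 21.2 kcal/mol, misses its barrier at B3LYP-D3(BJ)/def2-TZVP by 1.2 kcal/mol: within the allowance; with nothing added the two barriers lie 4.8 kcal/mol apart; this step is itself among the 30 steps counted.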